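`C[SiH:2](C)[CH2:9][C:5](c1ccc(Br)cc1)=[O:7]>>C[SiH:2](C)[O:7][C:5](c1ccc(Br)cc1)=[CH2:9]`

`C[SiH:2](C)[CH2:9][C:5](c1ccccc1)=[O:7]>>C[SiH:2](C)[O:7][C:5](c1ccccc1)=[CH2:9]`

As drawn, from left to right, either reaction is a 1,3-shift of a silyl group from carbon to oxygen.

The single change between the two structures is one atom on the benzene ring: the bromo member has bromine on the ring carbon opposite the one bonded to C5, and the hydrogen member has hydrogen at that position. The changed group therefore sits further off, neither on a reacting atom nor next to one. Each starting molecule is an aryl ketone. C5 is the carbonyl carbon, double-bonded to O7, and it carries the ring on one side and the methylene carbon C9 on the other. C9 is bonded to Si2, which bears two methyl groups and one hydrogen. In both members, Si2-C9 breaks and Si2-O7 forms. C9-C5 rises to a double bond, and C5-O7 drops to a single bond. The methyl groups and the hydrogen on Si2 stay in place, as does the ring on C5. The products are silyl enol ethers: O7 links Si2 to C5, and C9 is a methylene end on the new double bond. The bromo member's product carries its bromine on the ring, and the hydrogen member's product carries hydrogen there.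

Both members' barriers are counted from the reactant at its lowest located minimum; at 1.0 kcal/mol or less a gap counts as too close to call; both levels use one set of geometries, optimised at B3LYP-D3(BJ)/def2-SVP; the numbers compared are electronic energies in the gas phase.

For the bromo member the barrier at B3LYP-D3(BJ)/def2-SVP is 33.3 kcal/mol, for the hydrogen member it is 31.9 kcal/mol, a gap of 1.4 kcal/mol with the hydrogen member as the lower.

At ωB97M-V/def2-TZVP the barrier is 29.7 kcal/mol for the bromo member and 28.1 kcal/mol for the hydrogen member: the hydrogen member has the lower barrier, by 1.6 kcal/mol.

The barriers move by -3.6 kcal/mol for the bromo member and by -3.8 kcal/mol for the hydrogen member between B3LYP-D3(BJ)/def2-SVP and ωB97M-V/def2-TZVP; the gap, the hydrogen member's barrier less the bromo member's, goes from -1.4 kcal/mol to -1.6 kcal/mol: a move of 0.2 kcal/mol.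

Taking the counted pairs of the class together, 196 pairs of 185 reactions, a gap moves by 0.4 kcal/mol in the median where a barrier moves by 3.4 kcal/mol (sizes alone), and by 0.8 kcal/mol or less in eight pairs of ten; among the 127 pairs with a called gap at B3LYP-D3(BJ)/def2-SVP the order is the same at ωB97M-V/def2-TZVP for 117, the other way round for none and too close to call for 10; this pair is among those counted.

If a further pair of this class is in question, the estimate of the gap at ωB97M-V/def2-TZVP is the gap at B3LYP-D3(BJ)/def2-SVP, to within 0.8 kcal/mol in eight cases of ten; a single barrier is another matter: its median move, 3.4 kcal/mol, is at least twice the gap's, 0.4 kcal/mol; how true either level is lies outside these numbers.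

For this pair the gap's move is 0.2 kcal/mol: within the 0.8 kcal/mol that covers eight cases of ten; the order of the two holds, with the hydrogen member the lower at B3LYP-D3(BJ)/def2-SVP as at ωB97M-V/def2-TZVP.

How often such an estimate holds was counted on some computed cases of the class; for further cases it may hold less often.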